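Which atoms make up the ring in which the bonds change? The reaction as drawn is `CCC[C:6]([CH2:7][O:2][CH:1]=[CH2:9])=[CH2:8]>>CCC[C:6](=[CH2:7])[CH2:8][CH2:9][CH:1]=[O:2]`. As drawn, from left to right, this step is a Claisen-type [3,3]-sigmatropic rearrangement of an allyl vinyl or allyl aryl ether, sulfide or amine.

At the saddle point, C9, C1, O2, C7, C6 and C8 form a ring of six atoms, a boat.

What does the reactant carry at these atoms? It is an open-chain ether. O2 bears a vinyl group, in which C1 is double-bonded to the methylene end C9, and the methylene carbon C7. C7 is joined to C6, which is double-bonded to the methylene end C8 and carries a propyl chain.

Which bonds change? C9-C8 forms and O2-C7 breaks. C1-O2 rises to a double bond and C7-C6 rises to a double bond. C9-C1 drops to a single bond and C6-C8 drops to a single bond.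

What is new in the product? It is an aldehyde with C1 as its carbonyl carbon, and C7 is now a methylene end.

Measured from the reactant at its lowest located minimum, the two barriers share one level, B3LYP-D3(BJ)/def2-SVP in the gas phase, which also gave geometries and harmonic frequencies; in this class one molecule passes through the saddle point. A barrier with zero-point energy is the electronic barrier plus the change in the energy that vibrations retain at absolute zero. This step's barrier: 32.6 kcal/mol in electronic energy, 30.8 kcal/mol with zero-point energy; the correction is -1.8 kcal/mol. 2,211 of this class's steps give a median correction of -1.4 kcal/mol; their middle four fifths span -1.8 kcal/mol to -0.9 kcal/mol; the step told here lies at the lower end of that range. An estimate for a further step of the class: its electronic barrier with 1.4 kcal/mol taken off, give or take 0.5 kcal/mol; at least four counted steps in five bear that out. Applied here the rule yields 31.2 kcal/mol, the calculation 30.8 kcal/mol; that leaves 0.4 kcal/mol, which is inside the margin.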